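Across this step nothing in the bonding changes: each molecule keeps all its atoms and all its connections, and the structure at the end of the step is drawn exactly as the structure at its start. What separates the cases is the set of atoms that have to pass one another along the way, and those atoms can be read from each drawing before any energy is consulted. In each the step is a biaryl-type turn through the plane. That reading comes first here, and the energies follow it. The source of the structures and energies is OrbMol v2, a neural network potential. The account begins with the pair of rings in each structure and the atoms flanking their junction.

Compound P, `Cc1ncc2c(n1)n[c:1](N)[c:4](-[c:3]1[c:2]([Cl:5])ccc[c:7]1Br)[cH:8]2`, is built on a pyrimidine ring carrying a methyl group and fused to a pyridine ring, and C4 of the pyridine ring holds a phenyl ring through C3. Apart from C2 and C7, the remaining positions of the phenyl ring carry hydrogen atoms. Around C3-C4 of compound P, C7 bears a bromine, C2 bears a chlorine, C8 bears a hydrogen and C1 bears an amino group. In the flat form of compound P C2 lines up with C8, and C7 with C1. The angle between the two ring planes of compound P moves from about 85° through 13° at the saddle to about 85°. On the edge where C2 of compound P faces C8, the closest contact at the transition state is Cl5···H8 at 2.34 Å.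

Compound Q, `Cc1c(CN2CCN(C)CC2)[cH:10][c:17](-[c:16]2[c:13]([Cl:12])ccc[cH:15]2)[n:14]1-[c:11]1ccc(F)cc1`, is a pyrrole whose C17 holds a phenyl ring through C16, while the remaining ring carbons carry a methyl group and a methylene link to a methylpiperazine ring. Of the four atoms beside the axis of compound Q, C13 bears a chlorine, C15 bears a hydrogen, N14 bears an aryl ring and C10 bears a hydrogen. That aryl ring is a phenyl ring with fluorine at its far end, joined through C11. Going through the plane brings C13 of compound Q past C10 and C15 past N14. The angle between the two ring planes of compound Q moves from about 60° through 1° at the saddle point to about 55°. On the edge where C13 of compound Q faces C10, the closest contact at the saddle point is Cl12···H10 at 2.38 Å. N14-C11 of compound Q turns as well on the way.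

Compound R, `CN(C)c1ccc2c(c1)n[c:22]([NH2:25])[c:23](-[c:26]1[cH:19]ccc(Cl)[c:20]1[Cl:21])[cH:24]2`, is a quinoline with a dimethylamino group on its benzene ring, and C23 of the pyridine ring holds a phenyl ring through C26. Around C26-C23 of compound R, C20 bears a chlorine, C19 bears a hydrogen, C22 bears an amino group and C24 bears a hydrogen. A second chlorine sits on the phenyl ring at the carbon next to C20. At the transition state C20 of compound R faces C24 and C19 faces C22. In the first minimum the twist of one ring against the other of compound R is about 70°, at the saddle point 6°, in the second minimum about 85°. Where C20 of compound R passes C24, the nearest approach is Cl21···H24 at 2.25 Å. C22-N25 of compound R turns as well on the way.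

Set side by side, these drawings pair a fused frame with a halogenated phenyl ring in compound P and compound R, and a single pyrrole ring with a chlorinated phenyl ring in compound Q. The molecules differ in more than the groups beside the axis. The question for the whole set is plain: how do the barriers rank from one molecule to the next? Barriers start from the starting form, in gas-phase electronic energy. On that footing the calculation assigns a barrier of 37.6 kcal/mol for compound P, and it gives an 8.2 kcal/mol barrier for compound Q. Turning to the last case, it locates a saddle point 17.9 kcal/mol above the start for compound R. A single starting conformer stands behind each barrier. The net change across each step is a separate matter from the barrier. End minus start of compound P comes to 0.0 kcal/mol, and the two count as level. All of these energies come from one treatment. The potential aims to copy ωB97M-V in def2-TZVPD. End minus start of compound Q comes to 0.4 kcal/mol, and the two count as level. End minus start of compound R is 0.0 kcal/mol, too little to call one the lower. A single way over the top was computed in each molecule, and more may exist. Read together, the barrier values settle the question posed above. From the lowest barrier to the highest the order is compound Q, compound R, compound P.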